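A: Every bond survives these steps, and start and end are drawn alike, with each atom keeping its partners throughout. The step, each time, is the passage of two linked aromatic rings through one plane.

B: Where do the structures and energies come from?

A: The neural network potential OrbMol v2 produced coordinates and energies. Take `C(Cc1n(c(c(n1)Cl)C(=O)O)Cc1cc2[c:6]([C:5](C)(C)C)[c:2]([o:7]c2cc1)-[c:4]1[c:1](ccc[cH:8]1)-[c:3]1nn[nH]n1)CC`, case A. Its axis, C4-C2, joins a benzene ring to the furan ring of a benzofuran. A methylene bridge links that benzofuran to an imidazole ring carrying a butyl chain, a chlorine and a carboxylic acid. Of the four atoms beside the axis of case A, C1 bears an aryl ring, C8 bears a hydrogen, C6 bears a branched alkyl carbon and O7 is bare. C3 belongs to a tetrazole ring, and C5 is the central carbon of a tert-butyl group. In the flat form of case A C1 lines up with O7, and C8 with C6.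

B: Next comes `c1c(C)sc2[n:14][c:16](-[c:9]3[c:13](cc(c([cH:11]3)OC)[N+](=O)[O-])OC)[c:12]([CH:15]3C(C(OC)=O)=C(NC(C)=C3C(=O)OC)C)n12`, case B. Here C16-C9 joins a benzene ring, which also carries a nitro group, to the imidazole ring of a fused imidazole and thiazole system. Next to the axis of case B, C13 bears a methoxy group, C11 bears a hydrogen, C12 bears a branched alkyl carbon and N14 is bare. H15 sits on the dihydropyridine carbon attached to C12, and H11 sits on C11. At the saddle point C12 of case B faces C11 and N14 faces C13.

A: Last is `[c:19]1([c:24](-[n:21]2ccc(n2)C)ccc(Cl)[cH:17]1)-[c:18]1[n:22](c2ccc(cc2[n:20]1)-c1cnc(N)nc1)[C:23](C)(C)C`, case C. Its axis, C19-C18, joins a chlorinated benzene ring to the imidazole ring of a benzimidazole, whose benzene ring carries an aminopyrimidine. Of the four atoms beside the axis of case C, C24 bears an aryl ring, C17 bears a hydrogen, N22 bears a branched alkyl carbon and N20 is bare. N21 belongs to a methylpyrazole ring, and C23 is the central carbon of a tert-butyl group. In the flat form of case C C24 lines up with N20, and C17 with N22.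

B: How far does each pair turn?

A: The twist about C4-C2 of case A is about 75° in the form it leaves, 2° at the saddle point and about 75° in the form it reaches. C1-C3 of case A turns as well on the way, and a turn about C6-C5 of case A comes with the motion. Where C1 of case A passes O7, C3···O7 closes to 2.51 Å in the transition state.

B: The twist of one ring against the other of case B moves from about 50° through 0° at the saddle to about 50°. Where C12 of case B passes C11, the nearest approach is H15···H11 at 1.63 Å.

A: The angle between the two ring planes of case C is about 75° in the form it leaves, 2° in the transition structure and about 80° in the form it reaches. The group joined through N21-C24 of case C turns as well, and the group joined through N22-C23 of case C turns as well. Where C24 of case C passes N20, N21···N20 closes to 2.59 Å in the transition structure.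

B: What was the calculation trained to copy?

A: The potential was built to copy ωB97M-V in def2-TZVPD.

B: How do the barriers rank?

A: Barriers start from the first minimum, as gas-phase electronic energy. The computation shows a 14.3 kcal/mol barrier for case A. A single starting conformer stands behind each barrier. It then locates a saddle point 6.2 kcal/mol above the start for case B, and it finds a climb of 23.0 kcal/mol to the saddle point for case C. Ranked by rising barrier: case B, case A, case C.

B: Where does case A finish?

A: The step of case A ends 1.1 kcal/mol above its start. These are different molecules, so a gap in barrier need not come from the axis alone.

B: Where do cases B and C finish?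

A: The end of case B lies at 0.4 kcal/mol against the start, which counts as level. The second minimum of case C sits 2.5 kcal/mol above the first. A single saddle point was computed in each molecule, and more may exist.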